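How far along its path does the saddle point of this step lie, and does the step go with the others of its class?

Let us start with the groups that sit on the reacting atoms, reading them straight off the reaction as drawn: `C/[N+:9]([CH2-:1])=[CH:8]/C#N.C[Si](C)(C)[C:4]#[CH:5]>>C[Si](C)(C)[C:4]1=[CH:5][CH2:1][N:9](C)[C@@H:8]1C#N`. In the partner on the left, `[CH2-:1]/[N+:9](C)=[CH:8]\C#N`, C8 carries a cyano group and one hydrogen, and it is doubly bonded to N9. N9 carries a methyl group and the formal positive charge. C1, on the other side of N9, is a methylene end with the formal negative charge. So C1, N9 and C8 make a chain with carbon at both ends and nitrogen in the middle: the cyano group stands on one end of that chain, the methyl group on its centre, and the other end bears two hydrogens. In the partner on the right, `[CH:5]#[C:4][Si](C)(C)C`, C4 and C5 are joined by a triple bond. C4 carries a trimethylsilyl group, and C5 carries one hydrogen.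

As drawn, from left to right, this step is a 1,3-dipolar cycloaddition of an azomethine ylide to an alkyne.

Now follow the atoms into the product, `C[N:9]1[CH2:1][CH:5]=[C:4]([Si](C)(C)C)[C@H:8]1C#N`. Two bonds form, each joining an atom of one partner to an atom of the other. The new bond C8-C4 links the carbon with the cyano group to the carbon with the trimethylsilyl group. The new bond C1-C5 links the methylene end to the alkyne carbon that bears the hydrogen. The triple bond C4-C5 of the alkyne is drawn as a double bond in the product.

The product is drawn as a five-membered ring with one nitrogen in it. Going round from the nitrogen, the ring runs N9, C1, C5, C4, C8 and back to N9. Each group stays on its atom: the methyl group on N9, the cyano group on C8, the trimethylsilyl group on C4, the hydrogen on C5. The cyano and trimethylsilyl groups now stand on neighbouring ring atoms. N9 is drawn neutral, with three single bonds. C8 has four different neighbours, namely hydrogen, the cyano carbon, N9 and C4, and it is drawn as a stereocentre with one configuration.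

Counted from the complex of the two partners, the energies are electronic, at B3LYP-D3(BJ)/def2-SVP in the gas phase; how far a bond has come is measured by the share made of its change in Wiberg bond order from end to end of the path. 5.4 kcal/mol is the barrier, -60.5 kcal/mol the reaction energy. The saddle point has C8-C4 at 2.66 Å (bond order 0.17) and C1-C5 at 2.27 Å (bond order 0.29). 22%: so far, on the mean, the two forming bonds have come at the saddle point; over 123 steps of the class, computed alike, the median is 21%, and the middle eight tenths run from 15% to 23%: this step lies at the upper edge of that span, within a point of its end. Cut in two at their median reaction energy, -67.2 kcal/mol, these steps part so: the more downhill half has its saddle points at a median of 19%, the other half at 22%: in this class the bonds have come less far at the saddle points of the more downhill steps; this step is of the less downhill half. Beside two other classes computed alike, from the most downhill on, each with its median reaction energy and the median of how far the bonds have come at its saddle points: this step's class, 123 steps: -67.2 kcal/mol, 21%; a [3,3]-sigmatropic rearrangement of an allylic imidate to an amide (the Overman type), 90 steps: -19.1 kcal/mol, 45%; a retro-hetero-Diels-Alder loss of carbon dioxide from a 3,6-dihydro-2-pyranone to a diene, 409 steps: -0.4 kcal/mol, 53%. Eight of ten or more of the steps of this step's class keep within 6 points of its median; allow for as much on a next step of the class; less far the more downhill that next step is.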